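`C[Se@:9](=[O:1])[CH2:7][CH2:4]c1ccco1`

H4-O1 has to be made, H4-C4 and C7-Se9 have to be broken, and the reaction as drawn holds all three: `C[Se@:9](=[O:1])[CH2:7][CH2:4]c1ccco1>>C[Se:9][OH:1].c1coc([CH:4]=[CH2:7])c1`. The step drawn here, read from left to right, is a selenoxide syn elimination. The reactant, `C[Se@:9](=[O:1])[CH2:7][CH2:4]c1ccco1`, is a selenoxide with a two-carbon chain between the selenium and a furan ring. Se9 bears three groups: a methyl group, the doubly bonded oxygen O1 and the methylene carbon C7. The drawing also gives Se9 a defined configuration. C7 stands between Se9 and C4. C4 is a second methylene carbon, and it bears H4, one further hydrogen and the furan ring. That ring has five members, four carbons and one oxygen, and it is joined to C4 through the carbon next to its oxygen. The atoms of the ring carry no labels, and none of its bonds stands among those that change. The methyl group on Se9 also stays in place. No formal charge is drawn on any of the three molecules. The step begins with one molecule and gives two, separating the selenium fragment from the carbon chain. In the step, H4 passes from C4 to O1, C7-Se9 breaks, C4-C7 rises to a double bond and Se9-O1 drops to a single bond. At the saddle point the reacting atoms Se9, O1, H4, C4 and C7 form a ring of five atoms. The products are `C[Se:9][OH:1]`, where Se9 now bears the methyl group and a hydroxyl group, and `[CH2:7]=[CH:4]c1ccco1`, where C4 bears the furan ring and one hydrogen and C7 is a terminal methylene carbon. Both barriers are electronic energies in the gas phase, counted from the reactant at its lowest located minimum, on geometries from B3LYP-D3(BJ)/def2-SVP. This step's barrier reads 15.8 kcal/mol at B3LYP-D3(BJ)/def2-SVP and 23.1 kcal/mol at ωB97M-V/def2-TZVP, a move by +7.3 kcal/mol. Of its class 57 steps are computed alike: for them that move has a median of +7.7 kcal/mol, and eight of ten lie between +6.2 kcal/mol and +8.8 kcal/mol: this step lies inside that span. For a next step of this class computed alike: add the class's median to the barrier at B3LYP-D3(BJ)/def2-SVP and allow for 1.5 kcal/mol: in eight of ten or more of these steps the sum lay that near the barrier at ωB97M-V/def2-TZVP. On this step itself 15.8 kcal/mol with the median added gives 23.5 kcal/mol, 0.4 kcal/mol from the 23.1 kcal/mol at ωB97M-V/def2-TZVP: within that allowance; with nothing added the two barriers lie 7.3 kcal/mol apart; this step is one of the 57 steps counted.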